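`CCC(=O)[C@@:8](C)([CH2:1][CH:5]=[CH2:2])[CH:6]=[CH2:7]`

One thing differs between the two structures on the board: the group on C8. In `[CH2:2]=[CH:5][CH2:1][C@@:8](C)([CH:6]=[CH2:7])C(=O)CC` that carbon carries a propanoyl group, and in `[CH2:2]=[CH:5][CH2:1][C@@:8](C)([CH:6]=[CH2:7])C(F)(F)C(F)(F)F` it carries a pentafluoroethyl group. Everything else stays as drawn: C8 also holds a methyl group, the vinyl arm C6-C7 and the allyl arm that runs through C1, C5 and C2.

Let us write out the step for each, `CCC(=O)[C@@:8](C)([CH2:1][CH:5]=[CH2:2])[CH:6]=[CH2:7]>>CCC(=O)/[C:8](C)=[CH:6]/[CH2:7][CH2:2][CH:5]=[CH2:1]` and `C[C@:8](C(F)(F)C(F)(F)F)([CH2:1][CH:5]=[CH2:2])[CH:6]=[CH2:7]>>C/[C:8](C(F)(F)C(F)(F)F)=[CH:6]\[CH2:7][CH2:2][CH:5]=[CH2:1]`. C2-C7 forms and C1-C8 breaks. C5-C1 and C8-C6 each rise to a double bond, while C2-C5 and C6-C7 each drop to a single bond. The six reacting atoms form a ring at the transition state. The varied group therefore sits directly on an atom that loses a bond, and C2-C7 is formed at the other end of that ring.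

That leaves us with some open questions. How high is the barrier with each group? Does the group on C8 alter the bond it stands beside, or the new bond across the ring? Where does each step end?

We begin with the energy convention: barriers are counted from the reactant at its lowest located minimum; unless something else is named they are given in electronic energy, in the gas phase, at ωB97M-V/def2-TZVP//B3LYP-D3(BJ)/def2-SVP. Across the pair, going from the pentafluoroethyl member to the propanoyl member raises the barrier in electronic energy above the reactant at its lowest located minimum at ωB97M-V/def2-TZVP//B3LYP-D3(BJ)/def2-SVP in the gas phase by 1.1 kcal/mol, from 34.7 kcal/mol to 35.8 kcal/mol.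

Now we go to the two transition states, one bond at a time. The group's own carbon comes to mind straight away: how long is C1-C8, and how far have the two bonds changed? Bond orders are Wiberg bond orders in the IAO basis, at B3LYP-D3(BJ)/def2-SVP. The two members are about the same in the C1-C8 distance, the share of its change in bond order that C2-C7 has made and the share of its change in bond order that C1-C8 has made, all at the transition state.

And how long is the new bond at the other end of the ring? C2-C7 at the transition state of the propanoyl member, 2.22 Å, is longer than that bond at the transition state of the pentafluoroethyl member, 2.16 Å.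

Next we hold the two bonds against each other inside one structure. C1-C8 at the transition state of the propanoyl member, 2.17 Å, is shorter than C2-C7, 2.22 Å. For the other member, C2-C7 at the transition state of the pentafluoroethyl member, 2.16 Å, and C1-C8, 2.14 Å, are about the same.

Where on the path does each saddle point stand? The transition state is central in both members.

Now we look at the far side of the step. Each product has the group on C8, now a carbon of the double bond to C6, and the chain ends in the double bond between C5 and C1. The reaction energy in electronic energy between the separate, relaxed molecules of the two sides at ωB97M-V/def2-TZVP//B3LYP-D3(BJ)/def2-SVP in the gas phase for the propanoyl member, -2.5 kcal/mol, is higher than that for the pentafluoroethyl member, -3.9 kcal/mol.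

We close with one pair of barriers on the board: the barrier in electronic energy above the reactant at its lowest located minimum at B3LYP-D3(BJ)/def2-SVP in the gas phase for the pentafluoroethyl member, 27.7 kcal/mol, and that for the propanoyl member, 27.7 kcal/mol, are about the same.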